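`CS[C:6]([O:1][C@H:7](CC=O)[CH2:8]C)=[S:4]>>C/[CH:8]=[CH:7]\CC=O.CS[C:6](=[O:1])[SH:4]`

`COC(=O)CC[C@@H:7]([CH2:8]C)[O:1][C:6](SC)=[S:4]>>COC(=O)CC/[CH:7]=[CH:8]\C.CS[C:6](=[O:1])[SH:4]`

As drawn, from left to right, either reaction is a Chugaev elimination.

One group separates the two structures: the formyl member carries a formyl group at the spot where the (methoxycarbonyl)methyl member carries a (methoxycarbonyl)methyl group. Each molecule is a xanthate of a secondary alcohol. O1 links C6 to C7, and C6 also bears S4 as a thione sulfur and a methylthio group. C7 bears C8, a hydrogen and a methylene carbon, while C8 carries a methyl group and H8. In both reactions the H8-S4 bond forms, and the H8-C8 and C7-O1 bonds break. C8-C7 rises to a double bond, O1-C6 rises to a double bond, and C6-S4 drops to a single bond. At the transition state the reacting atoms form a ring of six atoms. The changed group sits on the methylene carbon attached to C7. That methylene carbon is outside the ring of reacting atoms, and the group stands further off, one atom removed from C7. One product is a cis alkene between C7 and C8, with the methyl group on C8 and the chain on C7. That chain ends in an aldehyde in the formyl member and in a methyl ester in the (methoxycarbonyl)methyl member. The other product, common to both, has C6 bearing O1 as a carbonyl oxygen, the methylthio group and S4, which now holds the former H8.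

The two barriers have the same kind of zero: the reactant at its lowest located minimum; both kinds of energy are computed on one set of geometries, optimised at B3LYP-D3(BJ)/def2-SVP, with the harmonic frequencies from there; the numbers compared are barriers at B3LYP-D3(BJ)/def2-SVP in the gas phase; which barrier is the lower is said only for gaps over 1.0 kcal/mol; to get the zero-point-corrected energy, the harmonic vibrations' zero-point energy is added to the electronic energy.

The barriers in electronic energy are 38.5 kcal/mol for the formyl member and 36.3 kcal/mol for the (methoxycarbonyl)methyl member; between the two lies a gap of 2.2 kcal/mol, the (methoxycarbonyl)methyl member being the lower.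

In the zero-point-corrected energy, the formyl member has a barrier of 34.0 kcal/mol and the (methoxycarbonyl)methyl member one of 31.8 kcal/mol: the two lie 2.2 kcal/mol apart, and the (methoxycarbonyl)methyl member has the lower barrier.

Between electronic energy and the zero-point-corrected energy the two barriers move by -4.5 kcal/mol (the formyl member) and -4.5 kcal/mol (the (methoxycarbonyl)methyl member); the gap, the (methoxycarbonyl)methyl member's barrier less the formyl member's, stays at -2.2 kcal/mol: unchanged to the tenth.

For the 119 pairs counted in this class, which 134 reactions make up, a single barrier moves by a median of 4.5 kcal/mol, the gap of a pair by a median of 0.3 kcal/mol, signs left aside; eight of ten gaps stay within 0.7 kcal/mol; where the gap is called in electronic energy, in 86 pairs, the order holds in the zero-point-corrected energy in 79, turns in none and is too close to call in 7; the class's count takes in this pair too.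

Should a further pair of this class come up, the gap in the zero-point-corrected energy is usually found within 0.7 kcal/mol of the gap in electronic energy; a single barrier is another matter: its median move, 4.5 kcal/mol, is at least twice the gap's, 0.3 kcal/mol; these numbers leave aside how near the harmonic treatment comes to the truth.

For this pair the gap's move is 0.0 kcal/mol: within the 0.7 kcal/mol that covers eight cases of ten; the order of the two holds, with the (methoxycarbonyl)methyl member the lower in electronic energy as in the zero-point-corrected energy.

How often such an estimate holds was counted on some computed cases of the class; for further cases it may hold less often.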